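`FC(F)(F)[C:9](/[CH:1]=[CH:2]\[CH:6]=[CH2:5])=[CH2:8]>>FC(F)(F)[C:9]1=[CH:1][CH:2]=[CH:6][CH2:5][CH2:8]1`

`CO[C:9](/[CH:1]=[CH:2]\[CH:6]=[CH2:5])=[CH2:8]>>CO[C:9]1=[CH:1][CH:2]=[CH:6][CH2:5][CH2:8]1`

The two reactions shown share their class: either one, taken from left to right as drawn, is a 6 pi electrocyclic ring closure.

Common to both reactions: one carbon frame, six atoms linked in the sequence C8, C9, C1, C2, C6, C5. On the left-hand side of the trifluoromethyl member and of the methoxy member, this frame is an open chain with methylene ends at C5 and C8, and the double bonds are drawn at C9-C8, C2-C1 and C5-C6. The right-hand side of each member is a single ring of six carbons. What the right-hand side has and the left-hand side lacks is C5-C8, a new bond that joins the two chain ends. C9-C8, C2-C1 and C5-C6 each drop to a single bond, and C1-C9 and C6-C2 each rise to a double bond. The one changed group stands on C9: a trifluoromethyl group in the trifluoromethyl member, attached through its carbon, and a methoxy group in the methoxy member, attached through its oxygen. On both sides the group sits directly on C9, an atom whose bonds change. C9 is a chain atom on the left-hand side and a ring atom on the right-hand side, and it is bonded to C8, one end of the new bond.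

Which member has the lower, that is the more negative, reaction energy is said only for differences above 1.0 kcal/mol; what is compared throughout is the electronic reaction energy at B3LYP-D3(BJ)/def2-SVP; either member's reaction energy is a difference between the reactant and the product, each at its lowest located minimum: right-hand side less left-hand side; the same structures, those optimised in the gas phase, are used in both media.

The reaction energies in the gas phase are -23.1 kcal/mol (the trifluoromethyl member) and -19.3 kcal/mol (the methoxy member), so that the trifluoromethyl member lies 3.8 kcal/mol lower.

In a conductor-like polarizable continuum model of toluene, -22.9 kcal/mol is computed as the reaction energy of the trifluoromethyl member, -19.1 kcal/mol as that of the methoxy member, so that the trifluoromethyl member lies 3.8 kcal/mol lower.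

The difference, the methoxy member's reaction energy less the trifluoromethyl member's, is itself a reaction energy: that of a formal exchange, the methoxy member's reaction run forwards and the trifluoromethyl member's run backwards.

As the medium changes, the trifluoromethyl member's reaction energy shifts by +0.2 kcal/mol, the methoxy member's by +0.2 kcal/mol: the difference stays at +3.8 kcal/mol, the same to the tenth.

The count for this class covers 108 pairs built from 88 reactions: a reaction energy shifts by 0.2 kcal/mol in the median, a difference by 0.1 kcal/mol (sizes only); eight in ten differences change by 0.3 kcal/mol at most; ranking is possible in the gas phase for 81 pairs: in the conductor-like model of toluene the ranking comes out the same in 77, opposite in none, too close to call in 4; that count includes this pair.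

Given a further pair from this class, the difference in the gas phase is kept as the estimate in the conductor-like model of toluene, with 0.3 kcal/mol either way covering eight cases out of ten; the ranking is kept in 77 of 81 ranked pairs; single reaction energies are shifted at least twice as much, 0.2 kcal/mol against 0.1 kcal/mol in the median; agreement between the two settings is counted; the accuracy of the continuum model is a separate matter.

In this pair the difference is the same to the tenth at both settings, within the rule's 0.3 kcal/mol; the trifluoromethyl member stays the lower member, in the gas phase and in the conductor-like model of toluene.

How often such an estimate holds was counted on some computed cases of the class; for further cases it may hold less often.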